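I start at the reactant end of the path, with the two partners as drawn. The step is `C=CC[N:5]=[N+:4]=[N-:6].FC(F)(F)OC[C:1]#[CH:7]>>C=CC[n:5]1[n:4][n:6][c:1](COC(F)(F)F)[cH:7]1`. The step drawn here, read from left to right, is a 1,3-dipolar cycloaddition of an azide to an alkyne.

I read the azide atom by atom. N5 carries a three-carbon chain that ends in a carbon-carbon double bond. N5 is bonded to N4, and N4 is bonded to N6. N4 bears the formal plus charge and N6 bears the formal minus charge. That is the whole of the azide.

Now the alkyne. C1 and C7 are joined by a triple bond. C7 carries a hydrogen. C1 carries a methylene group, and that methylene group leads through an oxygen to the trifluoromethyl group.

Next the right-hand side. The product holds a ring of five atoms, three nitrogens and two carbons. Going round it, I meet N5, N4, N6, C1 and C7, and then N5 again. The chain stays on N5. The methylene group stays on C1. The hydrogen stays on C7. The carbon-carbon double bond of the chain is drawn alike on both sides. So two bonds form. N5-C7 is one new bond and N6-C1 is the other.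

That fixes what has to change. I follow the path from the reactant end now. The setting, unless another is named: electronic energy, B3LYP-D3(BJ)/def2-SVP, the gas phase, with a barrier measured from the complex of the two partners. Charges are IAO charges and bond orders are Wiberg bond orders in the IAO basis. I look at the atom pairs N5-C7 and N6-C1: the point at 3% of the stretch of the path in which the bonds change has an electronic energy at B3LYP-D3(BJ)/def2-SVP in the gas phase of 11.1 kcal/mol above the complex of the two partners, with 2.43 Å for N5-C7 (bond order 0.09), 2.56 Å for N6-C1 (0.07).

Now the top of the climb. Where does the transition state lie? 30% of the stretch of the path in which the bonds change lies before the transition state. How far have the two forming bonds come there? Early or late is judged here by the bond orders: on average the two forming bonds have come 21% of their way at the transition state (early under 40%, late over 60%), which makes it early; the place on the way, in per cent of the stretch, is a second measure. How high is the barrier? The calculation gives a 16.1 kcal/mol barrier above the complex of the two partners, in electronic energy at B3LYP-D3(BJ)/def2-SVP in the gas phase. Right beside it stands a 20.4 kcal/mol barrier above the complex of the two partners, in electronic energy at ωB97M-V/def2-TZVP//B3LYP-D3(BJ)/def2-SVP in the gas phase.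

I turn to the two bonds against each other. Which of them has come further at the transition state? N5-C7 and N6-C1 are about equally far along at the transition state. Do N5-C7 and N6-C1 change together or one after the other? Along the path N5-C7 and N6-C1 change together. Where along the stretch does each of them reach the middle of its change? N5-C7 is half changed at 54% of the stretch of the path in which the bonds change, and N6-C1 is half changed at 57% of that stretch. Along the path the bonds change in one stage.

Past the barrier now. I look at N5-C7 and N6-C1 once more: the point at 96% of the stretch of the path in which the bonds change has an electronic energy at B3LYP-D3(BJ)/def2-SVP in the gas phase of 52.6 kcal/mol below the complex of the two partners, with 1.44 Å for N5-C7 (bond order 1.18), 1.44 Å for N6-C1 (1.23). At 96% of that stretch the path is not yet at its end: the energy there lies 20.6 kcal/mol above the minimum at the product end of the path. Next comes a reaction energy of -73.2 kcal/mol between the minima at the two ends of the path, in electronic energy at B3LYP-D3(BJ)/def2-SVP in the gas phase.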